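`CC(C)[C:1](C)=[C:9]=O.C1CC1[CH:6]=[O:3]>>CC(C)[C@@:1]1(C)[C:9](=O)[O:3][C@@H:6]1C1CC1`

`CO[C:1](C)=[C:9]=O.C1CC1[CH:6]=[O:3]>>CO[C@@:1]1(C)[C:9](=O)[O:3][C@@H:6]1C1CC1`

One class holds both reactions shown: taken from left to right as drawn, either one is a [2+2] cycloaddition of a ketene with a carbonyl compound to a beta-lactone.

The isopropyl member and the methoxy member have the same aldehyde on the left-hand side: a cyclopropyl ring and a hydrogen on C6, and a double bond between C6 and O3. Beside it in each stands a ketene, with C1 double-bonded to C9 and C9 double-bonded to its own oxygen. C1 also carries a methyl group. On the right-hand side of each reaction there is one molecule, built around a four-membered ring of C1, C9, O3 and C6. That ring has two bonds that the left-hand side lacks: C1-C6 forms and C9-O3 forms. Two double bonds are gone: C1-C9 drops to a single bond, and C6-O3 drops to a single bond. The one group that changes is the second substituent on C1. In the isopropyl member it is an isopropyl group, joined to C1 through its central carbon. In the methoxy member it is a methoxy group, joined to C1 through its oxygen. On both sides of each reaction this group sits directly on C1, itself an atom whose bonds change.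

Neither the kind of energy nor the level changes: each number is an electronic reaction energy at B3LYP-D3(BJ)/def2-SVP; structures are not part of the comparison: reactants and products are the gas-phase ones in both media; which member has the lower, that is the more negative, reaction energy is said only for differences above 1.0 kcal/mol; right-hand side less left-hand side, taken between the separate, relaxed molecules of the two sides: that is either member's reaction energy.

The isopropyl member's reaction energy in the gas phase amounts to -32.3 kcal/mol, the methoxy member's to -38.6 kcal/mol, so that the methoxy member lies 6.3 kcal/mol lower.

For the reaction energy in a conductor-like polarizable continuum model of toluene the calculation returns -32.2 kcal/mol for the isopropyl member and -38.6 kcal/mol for the methoxy member: a difference of 6.4 kcal/mol, and the methoxy member lies lower.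

Run the methoxy member's reaction forwards and the isopropyl member's backwards, on paper: the energy of that exchange is the methoxy member's reaction energy less the isopropyl member's.

Putting the conductor-like model of toluene in place of the gas phase shifts the isopropyl member's reaction energy by +0.1 kcal/mol and the methoxy member's by 0.0 kcal/mol; the difference was -6.3 kcal/mol and becomes -6.4 kcal/mol: a change of 0.1 kcal/mol.

In this class, where 461 pairs of 357 reactions are counted, the median sizes are 0.2 kcal/mol for the shift of a reaction energy and 0.2 kcal/mol for the change of a difference; in eight pairs out of ten the change stays at 0.4 kcal/mol or less; for the 393 pairs that can be ranked in the gas phase, the ranking in the conductor-like model of toluene is the same in 387, reversed in none and too close to call in 6; that count includes this pair.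

If the pair is a new one of this class, take the difference in the conductor-like model of toluene to be its value in the gas phase: within 0.4 kcal/mol of that value eight times out of ten; in 387 of the 393 ranked pairs the lower member stays the same; single reaction energies are shifted no more than differences in this class: 0.2 kcal/mol against 0.2 kcal/mol in the median; what is measured is the change of medium, not the error of the continuum model.

In this pair the difference changes by 0.1 kcal/mol, within the rule's 0.4 kcal/mol; the ranking is the same both times: the methoxy member lies lower in the gas phase and in the conductor-like model of toluene.

How often such an estimate holds was counted on some computed cases of the class; for further cases it may hold less often.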